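The reactant is an open chain that carries a diazene group with its N-H end at one terminus and a primary amine at the other, with a methylene group and two methyl-bearing carbons between them: `[H]/[N:1]=[N:4]\C[CH:3](C)[CH:2](C)[NH2:9]>>[H]/[N:9]=[CH:2]/C.C[CH:3]1C[N:4]1[NH2:1]`. The products as drawn are an ethylidene imine and an aziridine, a ring of three atoms, whose nitrogen bears an amino group. N1-H9 and C3-N4 form; H9-N9 and C3-C2 break. In the calculation, at the product end of the path the product molecules lie side by side in one complex.

Atom by atom, the IAO charge, at B3LYP-D3(BJ)/def2-SVP, in e at the reactant end of the path, then at the transition state, then at the product end: H9 0.23, 0.24, 0.25; N9 -0.55, -0.44, -0.41; C2 0.02, 0.05, 0.07; C3 -0.10, -0.20, -0.03; N4 -0.09, -0.13, -0.18; N1 -0.23, -0.31, -0.46. N9 is the amine nitrogen of the chain, bonded to H9 and to the methyl-bearing carbon C2, and it ends as the imine nitrogen; among the named atoms N9 has become more positive by 0.11 e on the way to the transition state, more than any other.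

Once more in the order reactant end of the path, transition state, product end, the bonds that change have these Wiberg orders (IAO basis, at B3LYP-D3(BJ)/def2-SVP): N1-H9 0.00, 0.46, 0.86; C3-N4 0.01, 0.36, 0.96; H9-N9 0.91, 0.44, 0.06; C3-C2 0.96, 0.29, 0.00; C2-N9 1.02, 1.55, 1.97; N4-N1 1.99, 1.53, 1.03. C3-C2 joins the two methyl-bearing carbons of the chain, and C3-N4 is the bond that closes the aziridine at the inner diazene nitrogen; among the bonds that form or break the one furthest along at the transition state is C3-C2, which breaks, at 69% of its change in bond order; the one least far along is C3-N4, which forms, at 37%. A synchronicity of 1 would mean that the bonds that form or break (N1-H9, C3-N4, H9-N9 and C3-C2) have all gone through the same share of their change in bond order at the transition state; it is 0.90, and the bonds that only change their order are not counted in it. At the transition state the reacting atoms lie in a ring of six atoms, which runs from H9 through N9, C2, C3 and N4 to N1. Added up over the changing bonds that end at one atom, the Wiberg orders at the reactant end of the path, at the transition state and at the product end come to: N9 (H9-N9 and C2-N9): 1.93, 1.99, 2.03, at the transition state neither lowest nor highest by as much as 0.10.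

For this fragmentation of the chain into the imine and the amino-substituted aziridine, the computed path has a barrier in electronic energy above the minimum at the reactant end of the path at ωB97M-V/def2-TZVP//B3LYP-D3(BJ)/def2-SVP in the gas phase that comes to 79.6 kcal/mol.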